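The bonds to make and break, named by their atom labels, stand in the reaction as drawn: `CO[c:4]1[cH:1][cH:9]oc(=O)[cH:2]1.CS[C:6]#[C:5]C>>CO[C:4]1=[CH:1][C@@H:9]2OC(=O)[C@H:2]1[C:5](C)=[C:6]2SC`. The step drawn here, read from left to right, is a Diels-Alder reaction of a 2-pyrone with an alkyne.

The left side holds two molecules. The pyrone `CO[c:4]1[cH:1][cH:9]oc(=O)[cH:2]1` is a six-membered ring of five carbons and one oxygen. A methoxy group stands on C4, and the ester group of the ring joins C2 to C9 through its carbonyl carbon and its ring oxygen. The alkyne `C[C:5]#[C:6]SC` bears a methyl group on C5 and a methylthio group on C6. The right side holds one molecule, `CO[C:4]1=[CH:1][C@@H:9]2OC(=O)[C@H:2]1[C:5](C)=[C:6]2SC`, a bicycle with C2 and C9 as its bridgeheads. Three bridges of two atoms each link them: C4 and C1, C5 and C6, and the carbon and oxygen of the ester group. Two bonds form. C2-C5 joins the ring carbon next to the carbonyl carbon to the alkyne carbon with the methyl group. C9-C6 joins the ring carbon next to the ring oxygen to the alkyne carbon with the sulfur. No bond breaks outright; what is gone from the left side is multiple bonding. C2-C4 drops to a single bond, and C1-C9 drops to a single bond. C4-C1 rises to a double bond. The triple bond C5-C6 is reduced to a double bond. C2 and C9 are drawn with a defined configuration on the right.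

The class is one in which two molecules become one; everything here is at B3LYP-D3(BJ)/def2-SVP in the gas phase, the geometries and harmonic frequencies too; each reaction energy is the difference between the separate, relaxed molecules of the two sides: what the product side has, less what the reactant side has; free energies are for ideal gases at 298.15 K, each species at 1 atm. The electronic reaction energy of this step, -35.1 kcal/mol, becomes -16.7 kcal/mol in free energy: the correction amounts to +18.4 kcal/mol. The entropy term alone comes to +15.7 kcal/mol: the product is one molecule where two moved and turned freely, and that motion is now vibration; zero-point energy and thermal enthalpy make up the other +2.7 kcal/mol of the correction. For the 22,021 computed steps of whatever class in which two molecules become one, the largest with 28 non-hydrogen atoms, the corrections centre on a median of +18.1 kcal/mol, with four in five between +16.1 kcal/mol and +19.7 kcal/mol; so a step of no known class is estimated by its electronic reaction energy plus 18.1 kcal/mol, with 2.0 kcal/mol as the margin. That margin comes from the classes counted, most of them cycloadditions, and does not hold for every class: many steps that join two molecules add only about 15 kcal/mol. Within the class, over 389 counted steps, the correction has its median at +18.1 kcal/mol; +16.6 kcal/mol to +18.9 kcal/mol holds four of five; this step lies inside that range. For a further step of the class: add 18.1 kcal/mol to its electronic reaction energy to obtain the one in free energy; margin 1.5 kcal/mol (how far that range reaches from its median); what the margin covers is the correction's spread, not the error of a reaction energy. For this step the count of molecules alone leads to -17.0 kcal/mol, the calculation to -16.7 kcal/mol: a gap of 0.3 kcal/mol, inside the count's margin of 2.0 kcal/mol. With the class known, -35.1 kcal/mol plus 18.1 kcal/mol comes to -17.0 kcal/mol, which leaves 0.3 kcal/mol to the computed -16.7 kcal/mol, inside the class's margin of 1.5 kcal/mol; on this step neither rule is the closer.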